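`C[C:5]([CH3:1])=[C:4](C)[CH-:10][N+:9]#[C:7]c1cccc(F)c1`

Swap the aryl ring on C7 of `CC(C)=C(C)[CH-][N+]#Cc1cccc(F)c1` for another one: how much does the barrier of its hydrogen shift move?

Here is the whole step for that 3-fluorophenyl member: `C[C:5]([CH3:1])=[C:4](C)[CH-:10][N+:9]#[C:7]c1cccc(F)c1>>C[C:5](=[CH2:1])/[C:4](C)=[CH:10]\[N:9]=[CH:7]\c1cccc(F)c1`. Read the left side along the chain. C5 holds two methyl groups, one of them C1, and C5 is double-bonded to C4. C4 carries a methyl group of its own and is joined to C10. C10 has a negative formal charge, N9 has a positive one, and N9 is triply bonded to C7, which holds the aryl ring. On the right side both formal charges are gone. One hydrogen, H1, has moved from the methyl carbon C1 to C7: H1-C1 breaks and H1-C7 forms. The rest of the chain reorganises around that shift. C1-C5 rises to a double bond, C5-C4 drops to a single bond, and C4-C10 rises to a double bond. The triple bond between nitrogen and carbon at the aryl end is drawn as a double bond in the product. The chain stays open from start to finish.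

All four members run this same step on the same named atoms. What differs is the group on C7, and in every member that group is a phenyl ring joined directly to C7, the atom that takes up H1. The substituents stand on that ring, and none of the named atoms carries one. In the 3-fluorophenyl member and in the 3-cyanophenyl member, `C[C:5]([CH3:1])=[C:4](C)[CH-:10][N+:9]#[C:7]c1cccc(C#N)c1`, a single group stands two ring bonds away from the ring carbon attached to C7. The pentafluorophenyl member, `CC(C)=C(C)[CH-][N+]#Cc1c(F)c(F)c(F)c(F)c1F`, has fluorine on all five free ring carbons, and those include the two ring carbons right beside the point of attachment. The 4-bromophenyl member, `CC(C)=C(C)[CH-][N+]#Cc1ccc(Br)cc1`, has its one bromine straight across the ring from that point. So the drawing gives three rings with a single substituent and one ring with five, and the single substituents stand at two different ring positions. Does the number of substituents show up in the barrier, or their place on the ring?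

That is all the drawing can tell me, and for energies I turn to the calculation. Unless the sentence names something else, read every energy as electronic energy at ωB97M-V/def2-TZVP on geometries from B3LYP-D3(BJ)/def2-SVP in the gas phase and every barrier as measured from the reactant at its lowest located minimum.

How high is the climb for each ring? The calculation ranks them in rising order of the barrier in electronic energy above the reactant at its lowest located minimum at ωB97M-V/def2-TZVP//B3LYP-D3(BJ)/def2-SVP in the gas phase: the pentafluorophenyl member, 13.0 kcal/mol; the 3-fluorophenyl member, 14.5 kcal/mol, and the 4-bromophenyl member, 14.7 kcal/mol, and the 3-cyanophenyl member, 14.8 kcal/mol, about the same. The four values span a range of 1.8 kcal/mol between the lowest and the highest value of the barrier in electronic energy above the reactant at its lowest located minimum at ωB97M-V/def2-TZVP//B3LYP-D3(BJ)/def2-SVP in the gas phase in the series.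

What else changes from ring to ring along with that barrier? I take one quantity at a time, beginning with the overall energy change from reactant to product. The four members line up in rising order of the reaction energy in electronic energy between the reactant and the product, each at its lowest located minimum at ωB97M-V/def2-TZVP//B3LYP-D3(BJ)/def2-SVP in the gas phase: the pentafluorophenyl member, -28.8 kcal/mol, and the 3-fluorophenyl member, -28.7 kcal/mol, and the 3-cyanophenyl member, -28.2 kcal/mol, and the 4-bromophenyl member, -28.2 kcal/mol, about the same.

Now the geometry at the top of the climb. Where does H1 stand between the carbon it leaves and the carbon it joins? H1-C7 at the transition state of the 3-fluorophenyl member, 1.47 Å, is longer than H1-C1, 1.28 Å. Next comes lengths of 1.47 Å for H1-C7 and 1.28 Å for H1-C1 at the transition state of the 3-cyanophenyl member. H1-C1 at the transition state of the pentafluorophenyl member, 1.28 Å, is shorter than H1-C7, 1.45 Å. Then there are lengths of 1.47 Å for H1-C7 and 1.28 Å for H1-C1 at the transition state of the 4-bromophenyl member.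

Distances are one measure of a saddle point, and bonding is another. The bond orders are of Wiberg's kind, in the IAO basis, at B3LYP-D3(BJ)/def2-SVP. How much of the change in the two bonds at H1 is done by that point? The two forming and breaking bonds have made 39% of their change in bond order on average at the transition state of the 3-fluorophenyl member, and the two forming and breaking bonds have made 39% of their change in bond order on average at the transition state of the 3-cyanophenyl member. For the remaining two rings, the two forming and breaking bonds have made 40% of their change in bond order on average at the transition state of the pentafluorophenyl member, and the two forming and breaking bonds have made 39% of their change in bond order on average at the transition state of the 4-bromophenyl member.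

Where does that place each saddle point along the path? The transition state of the 3-fluorophenyl member is early, the transition state of the 3-cyanophenyl member is early, and the transition state of the 4-bromophenyl member is early. The transition state of the pentafluorophenyl member is central.

One last question for anyone who draws the arrows for this shift: does H1 part from C1 and arrive at C7 evenly? H1-C1 and H1-C7 are about equally far along at the transition state of the 3-fluorophenyl member, and H1-C1 and H1-C7 are about equally far along at the transition state of the pentafluorophenyl member. The calculation arrives at a synchronicity of 0.99 at the transition state of the 3-fluorophenyl member and a synchronicity of 0.99 at the transition state of the pentafluorophenyl member.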